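Which bonds have to be made and broken, named by their atom labels, in `CCC[C:3](=[C:6]=[O:1])[C:5](C)=[O:2].C1C[C:10](=[O:9])C1>>CCC[C:3]1=[C:5](C)[O:2][C:10]2(CCC2)[O:9][C:6]1=[O:1]`?

The step drawn here, read from left to right, is a [4+2] cycloaddition of an alpha-oxoketene with a carbonyl compound to a 1,3-dioxin-4-one.

Two bonds form, O2-C10 and C6-O9, and none breaks.

What are the two molecules? The ketene `CCC[C:3](=[C:6]=[O:1])[C:5](C)=[O:2]` has C6 doubly bonded to both O1 and C3. C3 bears a propyl chain and the acetyl carbon C5, which carries a methyl group and a doubly bonded O2. The partner `[O:9]=[C:10]1CCC1` is cyclobutanone, with O9 doubly bonded to C10 and C10 held in a four-membered ring by two methylene groups.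

Which drawn bonds change their order? C5-C3 rises to a double bond. O2-C5 drops to a single bond, C3-C6 drops to a single bond, and C10-O9 drops to a single bond.

What does the product look like? The molecule `CCC[C:3]1=[C:5](C)[O:2][C:10]2(CCC2)[O:9][C:6]1=[O:1]` has a six-membered ring of C3, C5, O2, C10, O9 and C6. C10 bears O2 and O9 and belongs to this ring and to the four-membered ring, as a spiro centre.

The zero of every barrier is the separated molecules; nothing was optimised in a solvent model: the gas-phase geometries are kept, and the energy in such a model is computed on them as they are; the barriers told here are electronic energies, all at B3LYP-D3(BJ)/def2-SVP.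

For this step the calculation gives a barrier of 2.2 kcal/mol in the gas phase and of 4.0 kcal/mol in a conductor-like polarizable continuum model of toluene; that makes a shift of +1.8 kcal/mol.

With 86 steps of this class counted, the shifts centre on a median of +1.4 kcal/mol, with eight of ten inside +0.6 kcal/mol to +1.8 kcal/mol; this step belongs to those counted and lies at the upper edge of that span.

With a further step of the class in view, the class's rule gives that step's barrier in the conductor-like model of toluene as the one in the gas phase plus 1.4 kcal/mol; the margin that goes with the estimate is 0.8 kcal/mol, the span's greatest distance from the median; such a margin leaves the continuum model's own error aside; more than half of the median shift is margin here (0.8 kcal/mol of 1.4 kcal/mol): the direction carries to a further step, the size much less so.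

Taking this step as the case, 2.2 kcal/mol plus 1.4 kcal/mol is 3.6 kcal/mol, and the calculation in the conductor-like model of toluene has 4.0 kcal/mol, so that 0.4 kcal/mol lies between the two, inside the margin; the barrier in the gas phase, left as it is, lies 1.8 kcal/mol from the value computed in the conductor-like model of toluene.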